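What can be read off the structures as drawn? The methylsulfonyl member is drawn as `CS(=O)(=O)[C:4]([CH:2]=[CH2:7])=[CH2:9].FC(F)[CH:6]=[O:8]>>CS(=O)(=O)[C:4]1=[CH:2][CH2:7][C@H:6](C(F)F)[O:8][CH2:9]1`, and the cyclopropyl member as `C1CC1[C:4]([CH:2]=[CH2:7])=[CH2:9].FC(F)[CH:6]=[O:8]>>FC(F)[C@H:6]1[CH2:7][CH:2]=[C:4](C2CC2)[CH2:9][O:8]1`. The aldehyde `[O:8]=[CH:6]C(F)F` is common to both and carries a difluoromethyl group on C6, a carbon that gains a bond. Two bonds form, C7-C6 and C9-O8. The one group that differs stands on C4 of the diene. C4 gains no new bond of its own, but it sits next to C9, which does.

What might one suppose before any energy is known? The forecaster reasoned that the fluorines would make C6 strongly electrophilic. It argued that the outcome should depend mainly on how much electron density the diene could offer. The cyclopropyl group was thought to act as a donor that would speed the addition. The forecaster expected the methylsulfonyl group to drain density from the diene, and it argued that the pairing with the aldehyde would be mismatched in electron demand. The forecaster judged that the orientation of addition would narrow the difference and leave it unreversed. The forecaster concluded that the cyclopropyl member would have the lower barrier, and it also guessed the size of the gap.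

Unless something else is named, an energy here is an electronic energy at ωB97M-V/def2-TZVP on geometries from B3LYP-D3(BJ)/def2-SVP in the gas phase and a barrier is counted from the separated molecules. The blind forecast that the cyclopropyl member would have the lower barrier does not hold: the barrier in electronic energy above the separated molecules at ωB97M-V/def2-TZVP//B3LYP-D3(BJ)/def2-SVP in the gas phase for the methylsulfonyl member, 15.8 kcal/mol, is lower than that for the cyclopropyl member, 19.7 kcal/mol. On the size of the gap, the blind forecast of 2.0 kcal/mol for the gap by which the cyclopropyl member would lie below the other, both barriers taken in electronic energy above the separated molecules at ωB97M-V/def2-TZVP//B3LYP-D3(BJ)/def2-SVP in the gas phase, came out 5.9 kcal/mol too large. In the calculation, the barrier in electronic energy above the separated molecules at ωB97M-V/def2-TZVP//B3LYP-D3(BJ)/def2-SVP in the gas phase of the cyclopropyl member lies 3.9 kcal/mol above that of the methylsulfonyl member.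

What has to be known next is what each transition state looks like. By bond order is meant the Wiberg bond order in the IAO basis, by charge the IAO charge, at B3LYP-D3(BJ)/def2-SVP. How long is C9-O8, the bond that forms at the atom beside the varied group? The methylsulfonyl member has a C9-O8 distance of 2.07 Å at the transition state of the methylsulfonyl member, and the cyclopropyl member has a C9-O8 distance of 2.10 Å at the transition state of the cyclopropyl member. And the other new bond? C7-C6 at the transition state of the methylsulfonyl member, 2.08 Å, is longer than that bond at the transition state of the cyclopropyl member, 2.03 Å. What charge sits on C9, the atom bonded to C4? The charge on C9 at the transition state of the methylsulfonyl member, -0.11 e, is more positive than that at the transition state of the cyclopropyl member, -0.15 e. At the remaining reacting atoms, the two members are about the same in the charge on C7, the charge on C6 and the charge on O8, all at the transition state. Where on the path do these structures stand? The transition state is early in both members.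

Where does the step end? The reaction energy in electronic energy between the separate, relaxed molecules of the two sides at ωB97M-V/def2-TZVP//B3LYP-D3(BJ)/def2-SVP in the gas phase for the methylsulfonyl member, -35.3 kcal/mol, and that for the cyclopropyl member, -35.0 kcal/mol, are about the same. And how far does the difference in barrier hang on the level? The barrier in electronic energy above the separated molecules at B3LYP-D3(BJ)/def2-SVP in the gas phase for the cyclopropyl member, 13.2 kcal/mol, is higher than that for the methylsulfonyl member, 8.9 kcal/mol.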